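`C[C@@H:6](c1cccc([N+](=O)[O-])c1)/[CH:9]=[CH:4]\[CH:3]=[CH2:7]`

Before any energy, what stands where? C6 carries a methyl group, a phenyl ring with a nitro group in the meta position, the hydrogen H6 and a chain of four carbons, C9, C4, C3 and C7. C7 is the methylene end of that chain, and it bears no substituent. The step as drawn is `C[C@@H:6](c1cccc([N+](=O)[O-])c1)/[CH:9]=[CH:4]\[CH:3]=[CH2:7]>>C/[C:6](c1cccc([N+](=O)[O-])c1)=[CH:9]\[CH:4]=[CH:3]/[CH3:7]`.

As drawn, from left to right, this step is a [1,5]-sigmatropic hydrogen shift.

What has to change? The bond H6-C6 breaks, and the bond H6-C7 forms. C6-C9 rises to a double bond, C9-C4 drops to a single bond, C4-C3 rises to a double bond and C3-C7 drops to a single bond. Nothing in that drawing tells how high the saddle point between the two ends lies. The saddle point and the minima on both sides were optimised at B3LYP-D3(BJ)/def2-SVP in the gas phase, and every other level here is a single point on those geometries. Three questions stay open. How high is the barrier at each level? Where does the product lie against the reactant at each level? By how much does each barrier differ from the one at the geometry's own level?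

Unless something else is named, an energy here is an electronic energy at B3LYP-D3(BJ)/def2-SVP in the gas phase and a barrier is counted from the reactant at its lowest located minimum. A sceptic asks first for the geometry's own level, and the calculation gives a barrier of 32.7 kcal/mol above the reactant at its lowest located minimum, in electronic energy at B3LYP-D3(BJ)/def2-SVP in the gas phase. What comes out with another basis set and the dispersion term left off? That first single point brings a barrier of 35.6 kcal/mol above the reactant at its lowest located minimum, in electronic energy at B3LYP/6-31G(d)//B3LYP-D3(BJ)/def2-SVP in the gas phase. And with the geometry's own basis set, the dispersion term still left off? The second single point comes to a barrier of 34.5 kcal/mol above the reactant at its lowest located minimum, in electronic energy at B3LYP/def2-SVP//B3LYP-D3(BJ)/def2-SVP in the gas phase. Keep the dispersion term and change the basis set, and the third single point stands at a barrier of 34.4 kcal/mol above the reactant at its lowest located minimum, in electronic energy at B3LYP-D3(BJ)/def2-TZVP//B3LYP-D3(BJ)/def2-SVP in the gas phase. The last single point changes the functional and keeps that basis set, and it arrives at a barrier of 36.8 kcal/mol above the reactant at its lowest located minimum, in electronic energy at ωB97X-D/def2-TZVP//B3LYP-D3(BJ)/def2-SVP in the gas phase.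

Now the other end of the path: where does the product lie against the reactant? The geometry's own level yields a reaction energy that comes to -7.3 kcal/mol between the reactant and the product, each at its lowest located minimum, in electronic energy at B3LYP-D3(BJ)/def2-SVP in the gas phase. From the first single point comes a reaction energy that comes to -8.4 kcal/mol between the reactant and the product, each at its lowest located minimum, in electronic energy at B3LYP/6-31G(d)//B3LYP-D3(BJ)/def2-SVP in the gas phase. The second brings a reaction energy that comes to -8.0 kcal/mol between the reactant and the product, each at its lowest located minimum, in electronic energy at B3LYP/def2-SVP//B3LYP-D3(BJ)/def2-SVP in the gas phase. The third stands at a reaction energy that comes to -6.6 kcal/mol between the reactant and the product, each at its lowest located minimum, in electronic energy at B3LYP-D3(BJ)/def2-TZVP//B3LYP-D3(BJ)/def2-SVP in the gas phase. The last arrives at a reaction energy that comes to -5.1 kcal/mol between the reactant and the product, each at its lowest located minimum, in electronic energy at ωB97X-D/def2-TZVP//B3LYP-D3(BJ)/def2-SVP in the gas phase.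

How large is each difference from the geometry's own level? Taking the single points in the same order, with B3LYP-D3(BJ)/def2-SVP as the reference, B3LYP/6-31G(d)//B3LYP-D3(BJ)/def2-SVP gives a barrier, counted from the reactant at its lowest located minimum, that is 2.9 kcal/mol higher, in electronic energy in the gas phase. What does the dispersion term do on the geometry's own basis set? At B3LYP-D3(BJ)/def2-SVP, in electronic energy, the D3(BJ) dispersion term lowers the barrier, counted from the reactant at its lowest located minimum, by 1.8 kcal/mol. Turning to the third single point, with B3LYP-D3(BJ)/def2-SVP as the reference, B3LYP-D3(BJ)/def2-TZVP//B3LYP-D3(BJ)/def2-SVP gives a barrier, counted from the reactant at its lowest located minimum, that is 1.7 kcal/mol higher, in electronic energy in the gas phase. And for the last single point, with B3LYP-D3(BJ)/def2-SVP as the reference, ωB97X-D/def2-TZVP//B3LYP-D3(BJ)/def2-SVP gives a barrier, counted from the reactant at its lowest located minimum, that is 4.1 kcal/mol higher, in electronic energy in the gas phase.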